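I begin with what is drawn. `Fc1cc(F)cc([C:3]#[N+:7][S-:9])c1` is a chain of three atoms: C3, N7 and S9. C3 carries a phenyl ring with two fluorines. N7 sits in the middle with a positive charge, and S9 ends the chain with a negative charge. `C[C:6]#[C:4]Br` is an alkyne. C6 carries a methyl group and C4 carries a bromine, and a triple bond joins the two.

Each molecule offers two ends. I can pair them in two ways. Either way the product holds a five-membered ring with sulfur and nitrogen side by side.

That is the fork. The bromo-bearing carbon at carbon path is `Fc1cc(F)cc([C:3]#[N+:7][S-:9])c1.C[C:6]#[C:4]Br>>C[c:6]1[s:9][n:7][c:3](-c2cc(F)cc(F)c2)[c:4]1Br`. Here C3-C4 forms and S9-C6 forms, and the product is `Cc1snc(-c2cc(F)cc(F)c2)c1Br`. The bromine stands next to the carbon with the aryl group. The bromo-bearing carbon at sulfur path is `Fc1cc(F)cc([C:3]#[N+:7][S-:9])c1.C[C:6]#[C:4]Br>>C[c:6]1[c:3](-c2cc(F)cc(F)c2)[n:7][s:9][c:4]1Br`. Here C3-C6 forms and S9-C4 forms, and the product is `Cc1c(-c2cc(F)cc(F)c2)nsc1Br`. Bromine and methyl have swapped places.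

What should decide between them? From the structures the two barriers should lie close. The forecaster reasoned that S9 would carry the nucleophilic character and C3 the electrophilic character. It reasoned that bromine would set the polarization of the alkyne. The forecaster thought that C6 would accept electron density most readily and that C4 would donate it most willingly. It argued that joining S9 to C6 and C3 to C4 would give the better orbital pairing. The forecaster assumed that this pairing would put bromine next to the aryl group. It judged that the electronic match would outweigh that drawback. The forecaster expected that the bromo-bearing carbon at carbon path would have the lower barrier.

The level is ωB97M-V/def2-TZVP//B3LYP-D3(BJ)/def2-SVP in the gas phase and the energies are given in electronic energy, unless something else is named; a barrier is counted from the separated molecules. I take the two barriers. The blind forecast that the bromo-bearing carbon at carbon path would have the lower barrier holds: the barrier in electronic energy above the separated molecules at ωB97M-V/def2-TZVP//B3LYP-D3(BJ)/def2-SVP in the gas phase on the bromo-bearing carbon at sulfur path, 14.2 kcal/mol, is higher than that on the bromo-bearing carbon at carbon path, 12.1 kcal/mol. How wide is the gap? The blind forecast of 1.5 kcal/mol for the gap by which the bromo-bearing carbon at carbon path would lie below the other, both barriers taken in electronic energy above the separated molecules at ωB97M-V/def2-TZVP//B3LYP-D3(BJ)/def2-SVP in the gas phase, came out 0.6 kcal/mol too small, which counts as a hit.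

I commit to the fork now. The bromo-bearing carbon at carbon path is favoured over the bromo-bearing carbon at sulfur path, of the paths computed, and the barrier in electronic energy above the separated molecules at ωB97M-V/def2-TZVP//B3LYP-D3(BJ)/def2-SVP in the gas phase of the bromo-bearing carbon at carbon path lies 2.1 kcal/mol below that of the bromo-bearing carbon at sulfur path.

Next I look inside the two transition states. The bond orders are of Wiberg's kind, in the IAO basis, at B3LYP-D3(BJ)/def2-SVP. I take the bromo-bearing carbon at carbon path. C3-C4 has covered 17% of the way to its product bond order at the transition state of the bromo-bearing carbon at carbon path, and S9-C6 has covered 19% of the way to its product bond order. At the transition state of the bromo-bearing carbon at carbon path, S9-C6 and C3-C4 are about equally far along.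

Now the bromo-bearing carbon at sulfur path. C3-C6 has covered 16% of the way to its product bond order at the transition state of the bromo-bearing carbon at sulfur path, and S9-C4 has covered 20% of the way to its product bond order. S9-C4 and C3-C6 are about equally far along at the transition state of the bromo-bearing carbon at sulfur path.

Where do these saddle points stand on their paths? The transition state is early in both paths. How much bond change has each path made by then? The mean share of their change in bond order that the two forming bonds have made at the transition state of the bromo-bearing carbon at sulfur path, 18%, and that at the transition state of the bromo-bearing carbon at carbon path, 18%, are about the same. How evenly do the two forming bonds move? The synchronicity at the transition state of the bromo-bearing carbon at carbon path, 0.96, is larger than that at the transition state of the bromo-bearing carbon at sulfur path, 0.88.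

I turn to the products. The reaction energy in electronic energy between the separate, relaxed molecules of the two sides at ωB97M-V/def2-TZVP//B3LYP-D3(BJ)/def2-SVP in the gas phase on the bromo-bearing carbon at sulfur path, -89.3 kcal/mol, is higher than that on the bromo-bearing carbon at carbon path, -91.0 kcal/mol.

One more look at the barriers. The barrier in electronic energy above the separated molecules at B3LYP-D3(BJ)/def2-SVP in the gas phase on the bromo-bearing carbon at carbon path, 8.9 kcal/mol, is lower than that on the bromo-bearing carbon at sulfur path, 10.9 kcal/mol.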